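`O=[C:3]=[CH:5]C(F)(F)F.FC(F)(F)c1cccc([CH:9]=[O:7])c1`

Question: what does "the barrier" of this step mean, and how high is it in each form in which it can be quoted?

C5 bears a trifluoromethyl group and a hydrogen and is double-bonded to C3, the ketene carbon that also carries a double-bonded oxygen. C9 is the aldehyde carbon; it bears O7, a hydrogen and a benzene ring with a trifluoromethyl group in the meta position. The reaction as drawn is `O=[C:3]=[CH:5]C(F)(F)F.FC(F)(F)c1cccc([CH:9]=[O:7])c1>>O=[C:3]1[C@H:5](C(F)(F)F)[C@@H:9](c2cccc(C(F)(F)F)c2)[O:7]1`. As drawn, from left to right, this step is a [2+2] cycloaddition of a ketene with a carbonyl compound to a beta-lactone. The new bonds are C5-C9 and C3-O7, while C5-C3 drops to a single bond and C9-O7 drops to a single bond. The product holds a four-membered ring.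

The forecaster reasoned that the trifluoromethyl group on C5 would make C3 more electrophilic. The group on the aromatic ring was expected to make O7 a weaker nucleophile and C9 a better acceptor. The forecaster judged that these influences would largely offset each other. It reasoned that organising two molecules and forming a four-membered ring should add to the cost. For the overall energy, the forecaster reasoned that exchanging two pi bonds for two new single bonds and gaining an ester carbonyl should release energy. It expected the four-membered ring and the lost conjugation between aldehyde and aromatic ring to take back part of that gain.

For the numbers, the level is ωB97M-V/def2-TZVP//B3LYP-D3(BJ)/def2-SVP in the gas phase and the energies are given in electronic energy, unless something else is named; a barrier is counted from the separated molecules. The calculation finds a 22.5 kcal/mol barrier in electronic energy above the separated molecules at ωB97M-V/def2-TZVP//B3LYP-D3(BJ)/def2-SVP in the gas phase. The blind forecast of 28.0 kcal/mol for the barrier in electronic energy above the separated molecules at ωB97M-V/def2-TZVP//B3LYP-D3(BJ)/def2-SVP in the gas phase came out 5.5 kcal/mol too high.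

Next comes the kind of energy. Zero-point energy brings a 24.1 kcal/mol barrier in electronic energy with zero-point energy above the separated molecules at ωB97M-V/def2-TZVP//B3LYP-D3(BJ)/def2-SVP in the gas phase. Enthalpy yields a 23.5 kcal/mol barrier in enthalpy above the separated molecules at ωB97M-V/def2-TZVP//B3LYP-D3(BJ)/def2-SVP in the gas phase. Free energy shows a 37.1 kcal/mol barrier in free energy (harmonic, 1 atm) above the separated molecules at ωB97M-V/def2-TZVP//B3LYP-D3(BJ)/def2-SVP in the gas phase. The treatment of low modes gives a 38.4 kcal/mol barrier in free energy (low modes after Grimme, 1 atm) above the separated molecules at ωB97M-V/def2-TZVP//B3LYP-D3(BJ)/def2-SVP in the gas phase. The standard state of a free energy is the reference pressure or concentration assigned to each species, and for a dissolved species it is a fixed concentration rather than a fixed gas pressure. On that footing the calculation has a 35.2 kcal/mol barrier in free energy (harmonic, 1 M) above the separated molecules at ωB97M-V/def2-TZVP//B3LYP-D3(BJ)/def2-SVP in the gas phase and a 36.5 kcal/mol barrier in free energy (low modes after Grimme, 1 M) above the separated molecules at ωB97M-V/def2-TZVP//B3LYP-D3(BJ)/def2-SVP in the gas phase.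

Now the level of theory, with the geometries left as they are. On the geometries optimised at B3LYP-D3(BJ)/def2-SVP, the saddle point's and those of the minima on both sides, the barrier in electronic energy above the separated molecules in the gas phase comes to 16.9 kcal/mol at B3LYP-D3(BJ)/def2-SVP, 21.0 kcal/mol at B3LYP/6-31G(d), 21.0 kcal/mol at M06-2X/6-31G(d), 23.0 kcal/mol at ωB97X-D/6-311+G(d,p) and 22.5 kcal/mol at ωB97M-V/def2-TZVP. Taken one at a time, going from B3LYP-D3(BJ)/def2-SVP to B3LYP/6-31G(d)//B3LYP-D3(BJ)/def2-SVP, in electronic energy in the gas phase, raises the barrier, counted from the separated molecules, by 4.1 kcal/mol. Likewise, going from B3LYP-D3(BJ)/def2-SVP to M06-2X/6-31G(d)//B3LYP-D3(BJ)/def2-SVP, in electronic energy in the gas phase, raises the barrier, counted from the separated molecules, by 4.1 kcal/mol. Finally in this series, going from B3LYP-D3(BJ)/def2-SVP to ωB97X-D/6-311+G(d,p)//B3LYP-D3(BJ)/def2-SVP, in electronic energy in the gas phase, raises the barrier, counted from the separated molecules, by 6.1 kcal/mol.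

Continuum solvent models come last. Going from the gas phase to a conductor-like polarizable continuum model of toluene at B3LYP-D3(BJ)/def2-SVP, in electronic energy, lowers the barrier, counted from the separated molecules, by 1.4 kcal/mol, and going from the gas phase to the SMD (solvation model based on density) continuum model of toluene at B3LYP-D3(BJ)/def2-SVP, in electronic energy, lowers the barrier, counted from the separated molecules, by 1.4 kcal/mol. Going from the gas phase to a conductor-like polarizable continuum model of acetonitrile at B3LYP-D3(BJ)/def2-SVP, in electronic energy, lowers the barrier, counted from the separated molecules, by 2.9 kcal/mol, and going from the gas phase to the SMD (solvation model based on density) continuum model of acetonitrile at B3LYP-D3(BJ)/def2-SVP, in electronic energy, lowers the barrier, counted from the separated molecules, by 3.6 kcal/mol.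

The step ends on a reaction energy in electronic energy between the minima at the two ends of the path at ωB97M-V/def2-TZVP//B3LYP-D3(BJ)/def2-SVP in the gas phase that comes to -23.8 kcal/mol. The path also shows a reaction energy in electronic energy between the minima at the two ends of the path at B3LYP-D3(BJ)/def2-SVP in the gas phase that comes to -21.4 kcal/mol. The calculation closes with a reaction energy in electronic energy between the separate, relaxed molecules of the two sides at ωB97M-V/def2-TZVP//B3LYP-D3(BJ)/def2-SVP in the gas phase that comes to -29.1 kcal/mol. The blind forecast of -18.0 kcal/mol for the reaction energy in electronic energy between the separate, relaxed molecules of the two sides at ωB97M-V/def2-TZVP//B3LYP-D3(BJ)/def2-SVP in the gas phase came out 11.1 kcal/mol too high.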